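In `Br[c:1]1[cH:5][cH:4]o[cH:6]1.FC[CH:2]=[O:9]>>FC[C@@H:2]1[C@@H:6]2O[C@@H:4]([CH:5]=[C:1]2Br)[O:9]1` you have to make two bonds, C6-C2 and C4-O9. What else has to change? Read the drawing: C2-O9 drops to a single bond, C6-C1 and C5-C4 each drop to a single bond, and C1-C5 rises to a double bond. The bromine stays on C1, and the ring oxygen stays bonded to C4 and C6.

As drawn, from left to right, this step is a hetero-Diels-Alder reaction of a diene with a heterodienophile.

Where do the geometries come from? The saddle point and the minima on both sides were optimised at B3LYP-D3(BJ)/def2-SVP in the gas phase, and every other level you will meet is a single point on those geometries. At the saddle point the reacting atoms form a ring of six atoms, and the shape is exo. Two questions now stand open for you. How high is the barrier at each level? And how far does each number lie from the one at the geometry's own level?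

What follows is electronic energy at B3LYP-D3(BJ)/def2-SVP in the gas phase, with each barrier counted from the separated molecules, wherever nothing else is named. Start with the geometry's own level: the calculation gives a barrier of 17.2 kcal/mol at B3LYP-D3(BJ)/def2-SVP in the gas phase, in electronic energy, above the separated molecules. Now the single points. The first of them yields a barrier of 22.4 kcal/mol at B3LYP/6-31G(d)//B3LYP-D3(BJ)/def2-SVP in the gas phase, in electronic energy, above the separated molecules. Next on the list of levels stands a barrier of 16.0 kcal/mol at B3LYP-D3(BJ)/6-31G(d)//B3LYP-D3(BJ)/def2-SVP in the gas phase, in electronic energy, above the separated molecules. Another single point brings a barrier of 19.4 kcal/mol at ωB97X-D/def2-SVP//B3LYP-D3(BJ)/def2-SVP in the gas phase, in electronic energy, above the separated molecules. The last one comes to a barrier of 22.7 kcal/mol at ωB97X-D/def2-TZVP//B3LYP-D3(BJ)/def2-SVP in the gas phase, in electronic energy, above the separated molecules.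

What about the two ends of the step? For those you get a reaction energy of -0.5 kcal/mol at B3LYP-D3(BJ)/def2-SVP in the gas phase, in electronic energy, between the separate, relaxed molecules of the two sides. Take the single points in the same order, and the first brings a reaction energy of 3.4 kcal/mol at B3LYP/6-31G(d)//B3LYP-D3(BJ)/def2-SVP in the gas phase, in electronic energy, between the separate, relaxed molecules of the two sides. The second brings a reaction energy of -2.7 kcal/mol at B3LYP-D3(BJ)/6-31G(d)//B3LYP-D3(BJ)/def2-SVP in the gas phase, in electronic energy, between the separate, relaxed molecules of the two sides. The third brings a reaction energy of -4.0 kcal/mol at ωB97X-D/def2-SVP//B3LYP-D3(BJ)/def2-SVP in the gas phase, in electronic energy, between the separate, relaxed molecules of the two sides. The fourth brings a reaction energy of 0.0 kcal/mol at ωB97X-D/def2-TZVP//B3LYP-D3(BJ)/def2-SVP in the gas phase, in electronic energy, between the separate, relaxed molecules of the two sides.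

Now set each barrier against the one at the geometry's own level, in the same order. What do you find? From B3LYP-D3(BJ)/def2-SVP to B3LYP/6-31G(d)//B3LYP-D3(BJ)/def2-SVP the barrier, counted from the separated molecules, rises by 5.2 kcal/mol; both barriers are in electronic energy in the gas phase. Next, from B3LYP-D3(BJ)/def2-SVP to B3LYP-D3(BJ)/6-31G(d)//B3LYP-D3(BJ)/def2-SVP the barrier, counted from the separated molecules, falls by 1.2 kcal/mol; both barriers are in electronic energy in the gas phase. Then, from B3LYP-D3(BJ)/def2-SVP to ωB97X-D/def2-SVP//B3LYP-D3(BJ)/def2-SVP the barrier, counted from the separated molecules, rises by 2.2 kcal/mol; both barriers are in electronic energy in the gas phase. Finally, from B3LYP-D3(BJ)/def2-SVP to ωB97X-D/def2-TZVP//B3LYP-D3(BJ)/def2-SVP the barrier, counted from the separated molecules, rises by 5.5 kcal/mol; both barriers are in electronic energy in the gas phase.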